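`N#Cc1ccc([C:1]2([C:5](=[O:2])[N-:9][Br:6])CC2)cc1`

On the board we need one new bond, C1-N9, and two have to break, C1-C5 and N9-Br6. Here is the step as drawn: `N#Cc1ccc([C:1]2([C:5](=[O:2])[N-:9][Br:6])CC2)cc1>>N#Cc1ccc([C:1]2([N:9]=[C:5]=[O:2])CC2)cc1.[Br-:6]`. As drawn, from left to right, this step is a Hofmann rearrangement of an N-haloamide anion to an isocyanate and a halide ion.

Let us read the left side slowly, with colleagues' chalk in hand. C1 is a carbon of a three-membered ring, and the other two ring atoms are methylene carbons. C1 also carries the ring with the cyano group, and it carries C5. C5 is a carbonyl carbon, double-bonded to O2 and single-bonded to N9. N9 bears the formal negative charge and holds Br6.

Now the right side. N9 is bonded to C1 and to C5, and those are its two neighbours there. C5 has double bonds to N9 and to O2. Br6 is a free bromide ion, and the formal negative charge now stands on it. Count the neighbours of C1 on each side: on the left C5, on the right N9, and in both cases the two ring carbons and the ring with the cyano group. C5-N9 rises to a double bond in the same step. The three-membered ring and the cyano group are drawn alike on both sides.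

We keep the labels on the board from here on, and we walk from the reactant end of the path to the product end. Before we put heights next to the structures, we fix our terms: unless the sentence names something else, read every energy as electronic energy at B3LYP-D3(BJ)/ma-def2-SVP (with p functions on hydrogen) in a conductor-like polarizable continuum model of water and every barrier as measured from the minimum at the reactant end of the path; the geometries were optimised in that medium too. For the bonds, bond orders are Wiberg bond orders in the IAO basis. The path runs in one stage.

Where does the transition state lie? 34% of the stretch of the path in which the bonds change lies before the transition state. There we watch C1, N9 and Br6: once 34% of the stretch of the path in which the bonds change lies behind, the electronic energy at B3LYP-D3(BJ)/ma-def2-SVP (with p functions on hydrogen) in a conductor-like polarizable continuum model of water has come to 14.7 kcal/mol above the minimum at the reactant end of the path; C1-N9 measures 2.03 Å (bond order 0.28), C1-C5 measures 1.69 Å (0.58), N9-Br6 measures 2.56 Å (0.32). The climb comes out as a barrier that comes to 14.7 kcal/mol in electronic energy above the minimum at the reactant end of the path at B3LYP-D3(BJ)/ma-def2-SVP (with p functions on hydrogen) in a conductor-like polarizable continuum model of water. Beside it stands a barrier that comes to 18.7 kcal/mol in electronic energy above the minimum at the reactant end of the path at ωB97M-V/def2-TZVP//B3LYP-D3(BJ)/ma-def2-SVP (with p functions on hydrogen) in a conductor-like polarizable continuum model of water.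

How far along is the transition state by the change in bond order? The three forming and breaking bonds have made 43% of their change in bond order at the transition state, on average: by that measure (under 40% early, over 60% late) it is central; where it lies on the way, in per cent of the stretch, is another measure. Setting N9-Br6 beside the other two bonds, how do they stand at the transition state? At the transition state, C1-N9 is less advanced than N9-Br6, and at the transition state, C1-C5 is less advanced than N9-Br6.

Do C1-N9 and N9-Br6 change together along the path, or one after the other? Along the path C1-N9 lags behind N9-Br6. Where along the stretch are C1-N9, C1-C5 and N9-Br6 each half changed? C1-N9 is half changed at 48% of the stretch of the path in which the bonds change, C1-C5 is half changed at 41% of that stretch, and N9-Br6 is half changed at 28% of that stretch.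

Then we read C1-N9, C1-C5 and N9-Br6 again: once 100% of the stretch of the path in which the bonds change lies behind, the electronic energy at B3LYP-D3(BJ)/ma-def2-SVP (with p functions on hydrogen) in a conductor-like polarizable continuum model of water has come to 27.9 kcal/mol below the minimum at the reactant end of the path; C1-N9 measures 1.48 Å (bond order 0.89), C1-C5 measures 2.19 Å (0.04), N9-Br6 measures 3.20 Å (0.01). From the point at 100% of that stretch the energy has 14.8 kcal/mol yet to fall to the minimum at the product end of the path. The calculation gives a reaction energy that comes to -42.7 kcal/mol in electronic energy between the minima at the two ends of the path at B3LYP-D3(BJ)/ma-def2-SVP (with p functions on hydrogen) in a conductor-like polarizable continuum model of water.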